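`Fc1c(F)c(F)c([C:6]([CH:10]=[C:9]=[O:1])=[O:7])c(F)c1F.C[C:4]#[CH:5]`

Draw the two acylketenes side by side and the one difference sits on C6, the carbonyl carbon: a pentafluorophenyl ring in `[O:1]=[C:9]=[CH:10][C:6](=[O:7])c1c(F)c(F)c(F)c(F)c1F` and a 4-bromophenyl ring in `[O:1]=[C:9]=[CH:10][C:6](=[O:7])c1ccc(Br)cc1`. Everything else matches, and the partner in both reactions is propyne, `[CH:5]#[C:4]C`, which brings C4 with its methyl group and C5 with its hydrogen. Two new bonds form, O7-C5 and C9-C4. The products `C[c:4]1[cH:5][o:7][c:6](-c2c(F)c(F)c(F)c(F)c2F)[cH:10][c:9]1=[O:1]` and `C[c:4]1[cH:5][o:7][c:6](-c2ccc(Br)cc2)[cH:10][c:9]1=[O:1]` each carry a six-membered ring with one oxygen in it. C6 gains no new bond. It stands right next to O7, which does, so the aryl ring is one atom away from a forming bond.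

The forecaster reasoned that an aryl ring on C6 would pull density out of the carbonyl and lower the acceptor orbital of the conjugated chain. It thought the five fluorines would pull much harder than one bromine. The forecaster expected the two ortho fluorines to twist the ring but expected the pull through the sigma bonds to remain. The forecaster expected the pentafluorophenyl member to have the lower barrier, and it thought the advantage would stay modest because the effect would be relayed through one carbon.

Energies are given in electronic energy at ωB97M-V/def2-TZVP//B3LYP-D3(BJ)/def2-SVP in the gas phase, unless something else is named, and a barrier is counted from the separated molecules. On the sign of the effect, the blind forecast that the pentafluorophenyl member would have the lower barrier holds: the barrier in electronic energy above the separated molecules at ωB97M-V/def2-TZVP//B3LYP-D3(BJ)/def2-SVP in the gas phase for the pentafluorophenyl member, 23.4 kcal/mol, is lower than that for the 4-bromophenyl member, 24.5 kcal/mol. Between the two members, the barrier in electronic energy above the separated molecules at ωB97M-V/def2-TZVP//B3LYP-D3(BJ)/def2-SVP in the gas phase of the pentafluorophenyl member lies 1.1 kcal/mol below that of the 4-bromophenyl member. The blind forecast of 1.5 kcal/mol for the gap by which the pentafluorophenyl member would lie below the other, both barriers taken in electronic energy above the separated molecules at ωB97M-V/def2-TZVP//B3LYP-D3(BJ)/def2-SVP in the gas phase, came out 0.4 kcal/mol too large, which counts as a hit.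

Now the transition states, one bond at a time. The charges are IAO charges and the bond orders are of Wiberg's kind, in the IAO basis, at B3LYP-D3(BJ)/def2-SVP. The aryl ring stands next to O7. The bond to ask about next is O7-C5, and then C9-C4, along with the charges on the atoms that join. Set side by side, the two members are about the same in the O7-C5 distance, the C9-C4 distance, the charge on O7, the charge on C9, the charge on C5 and the charge on C4, all at the transition state. Within the pentafluorophenyl member, at the transition state of the pentafluorophenyl member, O7-C5 is less advanced than C9-C4. As for the position on the path, the transition state is early in both members. At the end of the step the ring is closed, and the reaction energy in electronic energy between the separate, relaxed molecules of the two sides at ωB97M-V/def2-TZVP//B3LYP-D3(BJ)/def2-SVP in the gas phase for the 4-bromophenyl member, -55.4 kcal/mol, and that for the pentafluorophenyl member, -56.4 kcal/mol, are about the same. The barriers also come in a second version, and the barrier in electronic energy above the separated molecules at B3LYP-D3(BJ)/def2-SVP in the gas phase for the 4-bromophenyl member, 16.3 kcal/mol, and that for the pentafluorophenyl member, 15.6 kcal/mol, are about the same.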